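`[H]/N=C1\O[C@@H](C)[O:8][CH2:1]1`

C1 is the ring carbon that carries two hydrogens, H1a and H1b. On one side it is bonded to the ring oxygen O8, on the other to the imine carbon, whose nitrogen outside the ring bears a single hydrogen. O8 has two single bonds, one to C1 and one to the ring carbon that holds a methyl group and a hydrogen. That carbon is a stereocentre, and the second ring oxygen links it to the imine carbon. The reactant is a dioxolane, a five-membered ring with two oxygens, and it has a methyl group on the carbon between those oxygens and an imino group on the ring carbon next to C1. The step as drawn is `[H]/N=C1\O[C@@H](C)[O:8][CH2:1]1>>[H]/N=C1\O[C@@H](C)[O+:8]=[C-:1]1.[H][H]`. A class means here the same pattern of bonds that form, break or change their order, between the same elements; its members are steps of two public data sets, computed anew.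

One molecule goes in and two come out. Both hydrogens leave from the same carbon: C1-H1a breaks, C1-H1b breaks, and H1a-H1b forms, which releases a hydrogen molecule. Two bonds break and one forms. In the ring product, O8-C1 rises to a double bond, with a positive formal charge on O8 and a negative formal charge on C1, which now bears no hydrogen. The five-membered ring stays closed, and the imino group, the methyl group and the stereocentre are drawn unchanged. At the saddle point, C1, H1a and H1b form a three-membered ring, and O8-C1 lies outside that ring.

Geometries from B3LYP-D3(BJ)/def2-SVP; on them electronic energies in the gas phase, barriers from the minimum at the reactant end of the path. This step's barrier is 88.1 kcal/mol at B3LYP/def2-SVP and 87.5 kcal/mol at B3LYP-D3(BJ)/def2-SVP: it moves by -0.6 kcal/mol. Over 75 steps of the class, computed alike, that change has a median of -0.7 kcal/mol; its middle eight tenths run from -0.9 kcal/mol to -0.5 kcal/mol: this step lies inside that span. For a next step of this class computed alike: add the class's median to the barrier at B3LYP/def2-SVP and allow for 0.2 kcal/mol: in eight of ten or more of these steps the sum lay that near the barrier at B3LYP-D3(BJ)/def2-SVP. On this step itself 88.1 kcal/mol with the median added gives 87.4 kcal/mol, 0.1 kcal/mol from the 87.5 kcal/mol at B3LYP-D3(BJ)/def2-SVP: within that allowance; taken as it is, the barrier at B3LYP/def2-SVP misses that at B3LYP-D3(BJ)/def2-SVP by 0.6 kcal/mol; this step is itself among the 75 steps counted.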